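Notes to self on the selenium eliminations. Start with what sits around the reacting atoms, taking the acetyl member as drawn: `CC(=O)c1ccc([Se@:3]([CH2:7][CH3:8])=[O:2])cc1>>[CH2:8]=[CH2:7].CC(=O)c1ccc([Se:3][OH:2])cc1`. Se3 carries three groups: the oxygen O2, the ethyl carbon C7 and a benzene ring. C7 is a methylene joined to C8, and C8 is the methyl end of the ethyl group, with H8 as one of its hydrogens.

All four members undergo the same change. H8-O2 forms, H8-C8 breaks and C7-Se3 breaks, while C8-C7 rises to a double bond and Se3-O2 drops to a single bond. The oxygen on selenium ends up carrying the hydrogen from C8, the two ethyl carbons leave as ethylene, `C=C`, and selenium stays on the ring with its oxygen, now a hydroxyl, as in `CC(=O)c1ccc([Se]O)cc1`.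

What differs is one group on the ring, at the carbon opposite the one bonded to Se3. In `[CH3:8][CH2:7][Se@:3](=[O:2])c1ccc(C(C)=O)cc1` that group is acetyl, in `[CH3:8][CH2:7][Se@:3](=[O:2])c1ccc(F)cc1` fluoro, in `[CH3:8][CH2:7][Se@@:3](=[O:2])c1ccc([N+](=O)[O-])cc1` nitro and in `[CH3:8][CH2:7][Se@@:3](=[O:2])c1ccc(Cl)cc1` chloro. The varied group is bonded to none of the reacting atoms, and the whole ring lies between it and Se3. As drawn, the four fall into two pairs. Fluoro and chloro are single halogen atoms on the ring carbon. Acetyl and nitro are groups of several atoms: acetyl joins the ring through a carbonyl carbon, nitro through a nitrogen with a formal positive charge and two oxygens, one of them drawn with a formal negative charge.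

The forecaster reasoned that the comparison would turn on how each group passes its effect through the ring to Se3. It reasoned that electron density would flow from the breaking carbon-selenium bond onto selenium and oxygen. The forecaster argued that a group pulling density out of the ring should stabilise that charge and lower the barrier. The forecaster judged that nitro would pull hardest and give the lowest barrier. Acetyl was expected to pull less strongly, and it should come second. Chloro should pull by induction and hand some density back, and that should leave it third. The forecaster reasoned that fluoro would pull harder by induction but hand back still more density. That should make fluoro the weakest net puller of the four, with the highest barrier. The forecaster concluded that the barriers would rise in the order nitro, acetyl, chloro, fluoro.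

Now the energies. Energies are given in electronic energy at ωB97M-V/def2-TZVP//B3LYP-D3(BJ)/def2-SVP in the gas phase, unless something else is named, and a barrier is counted from the reactant at its lowest located minimum.

The blind forecast that the barriers would rise in the order the nitro member, the acetyl member, the chloro member and the fluoro member stays open: the calculation does not settle it: in rising order of the barrier in electronic energy above the reactant at its lowest located minimum at ωB97M-V/def2-TZVP//B3LYP-D3(BJ)/def2-SVP in the gas phase: the nitro member, 26.1 kcal/mol, and the acetyl member, 26.4 kcal/mol, and the chloro member, 26.7 kcal/mol, and the fluoro member, 26.9 kcal/mol, about the same. For the spread, the series has a range of 0.8 kcal/mol between the lowest and the highest value of the barrier in electronic energy above the reactant at its lowest located minimum at ωB97M-V/def2-TZVP//B3LYP-D3(BJ)/def2-SVP in the gas phase in the series. The second set of barriers in the calculation spans a range of 0.8 kcal/mol between the lowest and the highest value of the barrier in electronic energy above the reactant at its lowest located minimum at B3LYP-D3(BJ)/def2-SVP in the gas phase in the series.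

Which other quantity changes from member to member? One at a time, starting with the gap between the selenium compound on the left and ethylene plus the selenium product on the right. The acetyl member has a reaction energy for the acetyl member of 5.1 kcal/mol in electronic energy between the separate, relaxed molecules of the two sides at ωB97M-V/def2-TZVP//B3LYP-D3(BJ)/def2-SVP in the gas phase. Fluorine on the ring brings a reaction energy for the fluoro member of 6.1 kcal/mol in electronic energy between the separate, relaxed molecules of the two sides at ωB97M-V/def2-TZVP//B3LYP-D3(BJ)/def2-SVP in the gas phase. With the nitro group in place there is a reaction energy for the nitro member of 4.4 kcal/mol in electronic energy between the separate, relaxed molecules of the two sides at ωB97M-V/def2-TZVP//B3LYP-D3(BJ)/def2-SVP in the gas phase. Chlorine on the ring goes with a reaction energy for the chloro member of 5.7 kcal/mol in electronic energy between the separate, relaxed molecules of the two sides at ωB97M-V/def2-TZVP//B3LYP-D3(BJ)/def2-SVP in the gas phase.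

Then the transition states, where three bonds are in play: H8-O2, H8-C8 and C7-Se3. The bond orders are of Wiberg's kind, in the IAO basis, at B3LYP-D3(BJ)/def2-SVP. The transition state is central in all four members.

The acetyl geometry has lengths of 1.32 Å for H8-O2 and 1.31 Å for H8-C8 and 2.51 Å for C7-Se3 at the transition state of the acetyl member. At the transition state of the acetyl member, H8-O2, H8-C8 and C7-Se3 are about equally far along. Turning to fluoro, the optimised structure has lengths of 1.31 Å for H8-O2 and 1.32 Å for H8-C8 and 2.51 Å for C7-Se3 at the transition state of the fluoro member. H8-O2, H8-C8 and C7-Se3 are about equally far along at the transition state of the fluoro member.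

The nitro member gets its own look, with lengths of 1.33 Å for H8-O2 and 1.30 Å for H8-C8 and 2.52 Å for C7-Se3 at the transition state of the nitro member. In bond order terms, H8-O2 stands at 44% of its change in bond order, H8-C8 stands at 47% of its change in bond order and C7-Se3 stands at 50% of its change in bond order. H8-C8 and H8-O2 are about equally far along at the transition state of the nitro member, and at the transition state of the nitro member, C7-Se3 and H8-C8 are about equally far along.

For chloro I note lengths of 1.31 Å for H8-O2 and 1.31 Å for H8-C8 and 2.51 Å for C7-Se3 at the transition state of the chloro member. At the transition state of the chloro member, H8-O2, H8-C8 and C7-Se3 are about equally far along.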